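I start with what the forecaster could see: the two drawn structures, the list of bonds that change, the method and the medium. It could see no energy, no length, no bond order. I put myself in the same seat and look at the structures.

The reactant is `C[N:6](O[C:2](O)=[O:8])[C:9]#N`. N6 carries a methyl group, the cyano carbon C9, and an oxygen that leads on to C2. C2 bears a hydroxyl group and the doubly bonded O8. The product is `C[N:6]1O[C:2]1(O)[O:8][C:9]#N`. Now N6, the bridging oxygen and C2 make a three-membered ring, and the cyano group hangs on O8. I read off the changes. N6-C2 forms. C9-O8 forms. N6-C9 breaks. C2-O8 drops to a single bond. The reacting atoms N6, C2, O8 and C9 close a ring of four atoms at the saddle point.

What did the forecaster make of that? The forecaster reasoned that the product pays on every count. It reasoned that a small ring with two heteroatoms is costly, that the carbonyl group is given up, and that a cyano group on oxygen should be worth less than one on nitrogen. The forecaster concluded that the product should lie high above the reactant, so the saddle point would look like the product and come late on the path. The forecaster pictured the linear cyano carbon as a poor bridge between N6 and O8, so both of its partial bonds should be strongly stretched. From the loss of the carbonyl and the building of the ring it expected a very high barrier.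

Now I go through the calculation, geometry first. I ask how long the bond is that takes up the cyano carbon. The optimised saddle point has a C9-O8 distance of 1.57 Å at the transition state, against a C9-O8 distance of 1.30 Å at the product end of the path. The blind forecast of 1.85 Å for C9-O8 at the transition state was 0.28 Å too long.

Next, the bond that lets the cyano carbon go. It starts with an N6-C9 distance of 1.34 Å at the reactant end of the path, and the saddle point shows an N6-C9 distance of 1.59 Å at the transition state. For this bond, the forecast of 1.95 Å for N6-C9 was 0.36 Å too long.

The ring bond is left. I find an N6-C2 distance of 1.48 Å and an N6-C2 distance of 1.41 Å at the product end of the path.

What moves at the top? The saddle point has a single imaginary frequency of 521i cm-1. In that motion, of the stretching of the three forming and breaking bonds in the imaginary mode, C9-O8 makes up 49%, and of the stretching of the three forming and breaking bonds in the imaginary mode, N6-C9 makes up 45%. As for the ring closure, of the stretching of the three forming and breaking bonds in the imaginary mode, N6-C2 makes up 6%.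

Now the energy. One convention before it: what follows is electronic energy at M06-2X/def2-TZVP on geometries from B3LYP-D3(BJ)/def2-SVP in the gas phase wherever nothing else is named, with each barrier counted from the minimum at the reactant end of the path. The climb comes out as a 79.8 kcal/mol barrier in electronic energy above the minimum at the reactant end of the path at M06-2X/def2-TZVP//B3LYP-D3(BJ)/def2-SVP in the gas phase. The blind forecast of 55.0 kcal/mol for the barrier in electronic energy above the minimum at the reactant end of the path at M06-2X/def2-TZVP//B3LYP-D3(BJ)/def2-SVP in the gas phase was 24.8 kcal/mol too low. The other end of the path lies at a 34.9 kcal/mol reaction energy in electronic energy between the minima at the two ends of the path at M06-2X/def2-TZVP//B3LYP-D3(BJ)/def2-SVP in the gas phase.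

How far along are the bonds at the top? I need a definition here: bond orders are Wiberg bond orders in the IAO basis and charges are IAO charges, at B3LYP-D3(BJ)/def2-SVP. Bond by bond, N6-C2 stands at 79% of its change in bond order at the transition state. Then C9-O8 stands at 59% of its change in bond order, and N6-C9 stands at 42% of its change in bond order. In the sequence, along the path N6-C2 changes before C9-O8, and along the path N6-C2 changes before N6-C9. Over the whole set, the three forming and breaking bonds have made 60% of their change in bond order on average at the transition state. On where the saddle point stands: the blind forecast that the transition state would be late does not hold: this is a central transition state.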